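`COC(=O)C[C:8]#[N+:3][S-:5].c1cc([C:4]#[CH:1])co1>>COC(=O)C[c:8]1[n:3][s:5][c:4](-c2ccoc2)[cH:1]1`

`Fc1ccccc1[C:8]#[N+:3][S-:5].c1cc([C:4]#[CH:1])co1>>Fc1ccccc1-[c:8]1[n:3][s:5][c:4](-c2ccoc2)[cH:1]1`

One class holds both reactions shown: taken from left to right as drawn, either one is a 1,3-dipolar cycloaddition of a nitrile sulfide to an alkyne.

Same in both: the alkyne on the left, a furan carrying a terminal ethynyl group, with C4 attached to the furan ring and C1 the end carbon with its hydrogen. Also the same: the three-atom core of the nitrile sulfide, C8 triple-bonded to N3 and N3 bonded to S5, with a formal plus on N3 and a formal minus on S5. Each left-hand side is two molecules. Each right-hand side is one neutral molecule, an isothiazole, with a five-membered ring of three carbons, one nitrogen and one sulfur. Walking round the ring: C8, N3, S5, C4, C1, back to C8.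

Two bonds form, the same two in the (methoxycarbonyl)methyl member and the 2-fluorophenyl member: C8-C1 and S5-C4. No bond is drawn as broken. C8-N3 and C1-C4, drawn triple on the left, are ring bonds on the right, and the formal charges on N3 and S5 are gone.

The one change of group: the (methoxycarbonyl)methyl member has a methylene carrying a methyl ester on C8; the 2-fluorophenyl member has a benzene ring attached directly to C8, with fluorine on the ring carbon next to the point of attachment. In both members the group sits on C8 itself, an atom whose bonds change: the nitrile carbon on the left, a ring carbon bonded to C1 on the right.

Reaction energies are ranked with their signs, the more negative being the lower, and not ranked at 1.0 kcal/mol or less apart; the reaction energies compared are electronic ones, from the single level B3LYP-D3(BJ)/def2-SVP; the four numbers rest on the structures optimised in the gas phase; right-hand side less left-hand side, taken between the separate, relaxed molecules of the two sides: that is either member's reaction energy. For the reaction energy in the gas phase the calculation returns -84.1 kcal/mol for the (methoxycarbonyl)methyl member and -81.5 kcal/mol for the 2-fluorophenyl member, so that the (methoxycarbonyl)methyl member lies 2.6 kcal/mol lower. In a conductor-like polarizable continuum model of toluene, -81.3 kcal/mol is computed as the reaction energy of the (methoxycarbonyl)methyl member, -79.6 kcal/mol as that of the 2-fluorophenyl member: the (methoxycarbonyl)methyl member is lower in reaction energy by 1.7 kcal/mol. The difference, the 2-fluorophenyl member's reaction energy less the (methoxycarbonyl)methyl member's, is itself a reaction energy: that of a formal exchange, the 2-fluorophenyl member's reaction run forwards and the (methoxycarbonyl)methyl member's run backwards. The shifts from the gas phase to the conductor-like model of toluene are +2.8 kcal/mol (the (methoxycarbonyl)methyl member) and +1.9 kcal/mol (the 2-fluorophenyl member); that takes the difference from +2.6 kcal/mol to +1.7 kcal/mol: a change of 0.9 kcal/mol. For this class the count runs over 363 pairs, which draw on 281 reactions: a reaction energy shifts by 1.8 kcal/mol in the median, a difference by 0.2 kcal/mol (sizes only); eight in ten differences change by 0.6 kcal/mol at most; a lower member is named in the gas phase in 186 pairs; in the conductor-like model of toluene that member stays lower in 176, gives way in none, and the call is too close in 10; this pair is part of that count. On a further pair from this class, the difference in the conductor-like model of toluene can be put equal to the one in the gas phase, a rule that is off by 0.6 kcal/mol or less eight times out of ten; of the 186 ranked pairs the ranking survives in 176; for a single reaction energy the median shift is 1.8 kcal/mol, two times the difference's 0.2 kcal/mol or more; agreement between the two settings is counted; the accuracy of the continuum model is a separate matter. The rule, applied to this pair, misses by 0.9 kcal/mol, outside the 0.6 kcal/mol allowed; and the (methoxycarbonyl)methyl member keeps the lower reaction energy from the gas phase to the conductor-like model of toluene.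

How often such an estimate holds was counted on some computed cases of the class; for further cases it may hold less often.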